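`CC(=O)N[c:5]1o[cH:4][cH:7][cH:1]1.N#C/[CH:3]=[CH:8]/C#N`

Let us start with the ring of six atoms in which everything happens: C5, C1, C7 and C4 from the furan, C3 and C8 from the alkene. We draw the two partners side by side, `CC(=O)N[c:5]1o[cH:4][cH:7][cH:1]1` and `N#C/[CH:3]=[CH:8]/C#N`. C5 carries the acetamido nitrogen and is joined to the ring oxygen; C4 sits on the other side of that oxygen and carries a hydrogen. C3 and C8 each carry one cyano group. Going to `CC(=O)N[C@:5]12O[C@H:4]([CH:7]=[CH:1]1)[C@H:8](C#N)[C@H:3]2C#N`, C5-C3 forms and C4-C8 forms. Inside the furan, C5-C1 drops to a single bond and C7-C4 drops to a single bond, while C1-C7 rises to a double bond. Between the cyano carbons, C3-C8 drops to a single bond. The oxygen ends up as a bridge between C5 and C4.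

That is the step as drawn. Now the question we want on the board: how high is the barrier, and what do we mean when we say that? There is one saddle point here, yet several ways of quoting it. From which starting point do we count? Which method supplies the energy on the fixed geometries? What does a surrounding medium do?

We fix a convention before anything else: barriers are counted from the separated molecules; unless something else is named they are given in electronic energy, in the gas phase, at ωB97M-V/def2-TZVP//B3LYP-D3(BJ)/def2-SVP. On that footing the calculation gives a barrier of 8.2 kcal/mol in electronic energy above the separated molecules at ωB97M-V/def2-TZVP//B3LYP-D3(BJ)/def2-SVP in the gas phase.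

Next, the starting point. The two molecules can meet and form a complex ahead of the saddle point, and counting from there we obtain a barrier of 17.5 kcal/mol in electronic energy above the complex of the two partners at ωB97M-V/def2-TZVP//B3LYP-D3(BJ)/def2-SVP in the gas phase. How does the distance between the two zeros look with the method of the geometries itself? There, counted from the complex of the two partners the barrier in electronic energy at B3LYP-D3(BJ)/def2-SVP in the gas phase is 12.2 kcal/mol higher than counted from the separated molecules. Keep basis-set superposition in mind: with a double-zeta basis, partners that sit close use each other's basis functions, so the complex and the saddle point both come out a few kcal/mol too low relative to the separated molecules.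

Now we keep the geometries and change the method only. Side by side, the barrier in electronic energy above the separated molecules in the gas phase, always with the saddle point and the minima on both sides as optimised at B3LYP-D3(BJ)/def2-SVP, comes to 4.8 kcal/mol at B3LYP-D3(BJ)/def2-SVP, 6.9 kcal/mol at M06-2X/6-311+G(d,p), 5.4 kcal/mol at M06-2X/6-31G(d), 6.6 kcal/mol at ωB97X-D/def2-SVP and 8.2 kcal/mol at ωB97M-V/def2-TZVP. Read as shifts, set against B3LYP-D3(BJ)/def2-SVP, M06-2X/6-311+G(d,p)//B3LYP-D3(BJ)/def2-SVP raises the barrier, counted from the separated molecules, by 2.1 kcal/mol, both in electronic energy in the gas phase. With the other basis, set against B3LYP-D3(BJ)/def2-SVP, M06-2X/6-31G(d)//B3LYP-D3(BJ)/def2-SVP moves the barrier, counted from the separated molecules, by 0.6 kcal/mol, which counts as about the same, both in electronic energy in the gas phase. And for the remaining functional, set against B3LYP-D3(BJ)/def2-SVP, ωB97X-D/def2-SVP//B3LYP-D3(BJ)/def2-SVP raises the barrier, counted from the separated molecules, by 1.8 kcal/mol, both in electronic energy in the gas phase.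

The medium comes at the end. For toluene, going from the gas phase to a conductor-like polarizable continuum model of toluene at B3LYP-D3(BJ)/def2-SVP, in electronic energy, raises the barrier, counted from the separated molecules, by 1.5 kcal/mol, and going from the gas phase to the SMD (solvation model based on density) continuum model of toluene at B3LYP-D3(BJ)/def2-SVP, in electronic energy, raises the barrier, counted from the separated molecules, by 1.3 kcal/mol. For acetonitrile, going from the gas phase to a conductor-like polarizable continuum model of acetonitrile at B3LYP-D3(BJ)/def2-SVP, in electronic energy, raises the barrier, counted from the separated molecules, by 2.9 kcal/mol, and going from the gas phase to the SMD (solvation model based on density) continuum model of acetonitrile at B3LYP-D3(BJ)/def2-SVP, in electronic energy, raises the barrier, counted from the separated molecules, by 2.3 kcal/mol.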